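How much of the new ring bond exists at the moment this open chain passes its saddle point? Look at the reaction as drawn: `C/[C:2]([CH-:5][N+:6]#[C:9]c1cc(F)cc(F)c1)=[N:7]\C1CC1>>C[c:2]1[cH:5][n:6][c:9](-c2cc(F)cc(F)c2)[n:7]1C1CC1`. The step drawn here, read from left to right, is a ring closure of a C-imidoyl nitrile ylide to an imidazole.

Now walk along the chain with me. C9 carries the difluorophenyl ring and a triple bond to N6. N6 bears the formal positive charge, and its neighbour C5, with one hydrogen, bears the formal negative charge. C5 is joined to C2, which holds a methyl group and a double bond to N7, and N7 holds the cyclopropyl group.

What has to change? One bond forms, C9-N7, and nothing breaks. The product has a five-membered ring. C2-N7 drops to a single bond, and C5-C2 rises to a double bond, while C9-N6 goes from triple in the reactant to double in the product as drawn.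

So, what can you ask of the saddle point? How close are the two ring ends there, how far has each bond moved, and do the two meeting atoms shift their charge? You need one convention here: bond orders are Wiberg bond orders in the IAO basis and charges are IAO charges, at B3LYP-D3(BJ)/def2-SVP.

Take the distance. The optimised structure has C9-N7 at 2.55 Å at the transition state, against C9-N7 at 1.39 Å at the product end of the path. And the new bond itself? The same structure shows C9-N7 with a bond order of 0.18 at the transition state, and C9-N7 has made 10% of its change in bond order. What about the three bonds around the chain? The saddle point has C5-C2 with a bond order of 1.15, C9-N6 with a bond order of 2.01 and C2-N7 with a bond order of 1.68.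

Do the meeting atoms shift their charge? The calculation has a charge of 0.03 e on C9 at the reactant end of the path and a charge of 0.08 e on C9 at the transition state. For the other end of the new bond, it has a charge of -0.32 e on N7 at the reactant end of the path and a charge of -0.31 e on N7 at the transition state.

Where on the path are you, then? The saddle point is early.

How high is the climb? Here, energies are given in electronic energy at ωB97M-V/def2-TZVP//B3LYP-D3(BJ)/def2-SVP in the gas phase and a barrier is counted from the reactant at its lowest located minimum, unless something else is named. The calculation gives a 1.8 kcal/mol barrier above the reactant at its lowest located minimum, in electronic energy at ωB97M-V/def2-TZVP//B3LYP-D3(BJ)/def2-SVP in the gas phase.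

And where does the step end? It ends with a -66.2 kcal/mol reaction energy between the reactant and the product, each at its lowest located minimum, in electronic energy at ωB97M-V/def2-TZVP//B3LYP-D3(BJ)/def2-SVP in the gas phase.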